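What changes in the step `FC(F)(F)c1ccc(S[C:1]([O:5][CH2:8][CH:3]=[CH2:9])=[S:7])cc1>>FC(F)(F)c1ccc(S[C:1](=[O:5])[S:7][CH2:9][CH:3]=[CH2:8])cc1`, and where does this step stand within its class?

The bond S7-C9 has to be made and the bond O5-C8 has to be broken. As drawn, from left to right, this step is a [3,3] rearrangement of an O-allylic thiono compound to the S-allylic thiolo compound, drawn as one step.

The reactant, `[CH2:9]=[CH:3][CH2:8][O:5][C:1](=[S:7])Sc1ccc(C(F)(F)F)cc1`, is built around C1, a carbon bonded to three heteroatoms: S7 through a double bond, O5 through a single bond, and an unlabelled sulfur through a single bond. That unlabelled sulfur carries a benzene ring, and the trifluoromethyl group stands para to it on that ring. O5 carries the allyl chain, which runs from the methylene carbon C8 through C3, a carbon with one hydrogen, to the terminal methylene carbon C9; the double bond of the chain lies between C3 and C9. The labelled atoms S7, C1, O5, C8, C3 and C9 form an open chain in the reactant, with S7 and C9 as its two ends.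

The product, `[CH2:8]=[CH:3][CH2:9][S:7][C:1](=[O:5])Sc1ccc(C(F)(F)F)cc1`, is an isomer of the reactant, and both molecules are neutral. Its S7 carries the allyl chain through C9, and its O5 is bonded to C1 alone. C1-O5 rises to a double bond, and S7-C1 drops to a single bond, which makes C1 a carbonyl carbon between two sulfur atoms. In the chain, C8-C3 rises to a double bond and C3-C9 drops to a single bond, with C8 as the terminal methylene carbon of the product.

By reaction energy is meant the difference between the reactant and the product, each at its lowest located minimum; the energies are electronic, in the gas phase; both levels are run on one set of geometries, from B3LYP-D3(BJ)/def2-SVP. From B3LYP-D3(BJ)/def2-SVP to ωB97M-V/def2-TZVP this step's reaction energy goes from -11.9 kcal/mol to -13.3 kcal/mol; the shift is -1.4 kcal/mol. Within the class, over 344 counted steps, the shift has a median of -1.3 kcal/mol, eight of ten from -1.9 kcal/mol to -0.8 kcal/mol; this step, one of those counted, lies inside that span. For a further step of this class, take 1.3 kcal/mol off its reaction energy at B3LYP-D3(BJ)/def2-SVP to estimate the one at ωB97M-V/def2-TZVP; the margin is 0.6 kcal/mol (how far the span above reaches from its median); such a margin covers the move from one level to the other and says nothing of the error left at the second. Applied to this step, the rule turns -11.9 kcal/mol into -13.2 kcal/mol (less 1.3 kcal/mol); at ωB97M-V/def2-TZVP the calculation gives -13.3 kcal/mol, 0.1 kcal/mol away, inside the margin.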